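In `c1cc([C:6]#[C:8][CH2:7][O:1][CH:4]=[CH2:9])ccn1>>c1cc([C:6]([CH2:9][CH:4]=[O:1])=[C:8]=[CH2:7])ccn1`, the alkyne carbon C6 carries a pyridine ring, attached at the ring carbon para to the nitrogen, and the other alkyne carbon, C8, carries the methylene carbon C7. C7 is bonded to the ether oxygen O1, and O1 is bonded in turn to C4, the inner carbon of a vinyl group whose outer end is the methylene carbon C9. The reactant is a propargyl vinyl ether: one oxygen joins a propargyl unit, with the pyridine ring at its alkyne end, to an unsubstituted vinyl group. Apart from that ring, the reacting atoms carry no substituent: C7, C4 and C9 bear only hydrogens beyond the chain itself. The step drawn here, read from left to right, is a propargyl Claisen-type [3,3]-sigmatropic rearrangement to an allene. One carbon-carbon bond must form and one carbon-oxygen bond must break. C9-C6 forms, linking the vinyl end to the ring-bearing alkyne carbon, and O1-C7 breaks, parting the oxygen from the methylene carbon. Four other bonds along the chain change order. C4-O1 rises to a double bond. C9-C4 drops to a single bond. C7-C8 rises to a double bond. C8-C6 drops to a double bond. At the saddle point the reacting atoms C9, C4, O1, C7, C8 and C6 form a ring of six atoms. The product `c1cc([C:6]([CH2:9][CH:4]=[O:1])=[C:8]=[CH2:7])ccn1` is an allene with C8 as its middle carbon and C7 as its terminal methylene; C6 now bears the pyridine ring and the methylene carbon C9, and C9 leads to the new aldehyde group, C4 with its carbonyl oxygen O1. Geometries from B3LYP-D3(BJ)/def2-SVP; on them electronic energies in the gas phase, barriers from the reactant at its lowest located minimum. 29.5 kcal/mol at B3LYP-D3(BJ)/def2-SVP, 28.2 kcal/mol at B3LYP-D3(BJ)/def2-TZVP: this step's barrier moves by -1.3 kcal/mol between the two. The 177 steps of its class computed alike show -1.1 kcal/mol in the median for that change, eight of ten between -1.8 kcal/mol and +0.1 kcal/mol: this step lies inside that span. The barrier at B3LYP-D3(BJ)/def2-SVP with the class's median added came within 1.2 kcal/mol of the barrier at B3LYP-D3(BJ)/def2-TZVP in eight of ten or more of these steps: allow for as much on a next step of the class. This step's own sum, 28.4 kcal/mol, misses its barrier at B3LYP-D3(BJ)/def2-TZVP by 0.2 kcal/mol: within the allowance; with nothing added the two barriers lie 1.3 kcal/mol apart; this step is one of the 177 steps counted.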